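What does the transition state look like in `O=[N+]([O-])/[CH:3]=[CH:4]/[CH:5]=[CH2:8].CN(C)C(=O)C[CH:2]=[O:7]>>CN(C)C(=O)C[C@H:2]1[CH2:8][CH:5]=[CH:4][C@@H:3]([N+](=O)[O-])[O:7]1`, and what does it cost to get there?

Let us begin where a forecaster began, with the drawings alone. The forecaster thought at once of the nitro group, which would pull electron density out of the four-carbon chain and leave it electron-poor. Before following that thought, let us read what is drawn.

The step drawn here, read from left to right, is a hetero-Diels-Alder reaction of a diene with a heterodienophile.

Partner A is `[CH2:8]=[CH:5]/[CH:4]=[CH:3]/[N+](=O)[O-]`, which bears C3, C4, C5 and C8, and partner B is `CN(C)C(=O)C[CH:2]=[O:7]`, which bears C2 and O7. The nitro group stands on C3, and the dimethylamide group is carried on a side chain at C2. Two bonds form, C8-C2 and C3-O7, and the ring they close holds six atoms, five carbons and one oxygen. In the drawing, C5-C4 rises to a double bond, C8-C5 and C4-C3 each drop to a single bond, and C2-O7 drops to a single bond.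

Now back to the forecast. The forecaster mistook C3 for the most electrophilic carbon of the chain, though the nitro group makes C4 and C8 the electrophilic ones, and reasoned that O7 would be the nucleophilic end of the carbonyl. The forecaster expected C3-O7 to be the shorter of the two forming bonds, near its final length at the transition state. From the same mistaken premise, the forecaster argued that C8, in fact activated by conjugation with the nitro group, would act as an ordinary alkene end, so that C8-C2 should stay long. The forecaster judged that C3-O7 near its final length and C8-C2 still distant from its own would make the transition state central rather than late. On the energy, the forecaster expected a carbonyl to be a poor partner for this ring closure. The forecaster thought that two molecules joining would also have to pay for lost freedom of motion. The forecaster argued that the polarisation from the nitro group should temper that cost.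

Now let us go through the calculation, one question at a time. The reacting atoms form a ring of six atoms at this endo transition state. Take the carbon-carbon bond first, and fix its end point: the path ends with a C8-C2 distance of 1.53 Å at the product end of the path. The optimised transition state has a C8-C2 distance of 1.96 Å at the transition state, and the forecast of 2.65 Å for C8-C2 proved 0.69 Å too long.

The oxygen side comes next. The new bond to oxygen reaches a C3-O7 distance of 1.37 Å at the product end of the path, and the optimised structure on the way there has a C3-O7 distance of 2.05 Å at the transition state. The forecast of 1.95 Å for C3-O7 proved 0.10 Å too short, which counts as a hit. Even so, the guess that C3-O7 would be the shorter forming bond did not hold, and that bond lies further from its final length than expected.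

Distances give one view of progress, and bond orders give another. For what comes next, the charges are IAO charges and the bond orders are of Wiberg's kind, in the IAO basis, at B3LYP-D3(BJ)/def2-SVP. The transition state has C8-C2 with a bond order of 0.52 at the transition state and C3-O7 with a bond order of 0.34. Around the chain it has C5-C4 with a bond order of 1.41, C8-C5 with a bond order of 1.37 and C4-C3 with a bond order of 1.45. The carbonyl link appears as C2-O7 with a bond order of 1.39. C8-C2 has covered 52% of the way to its product bond order, and C3-O7 has covered 32% of the way to its product bond order. At the transition state, C8-C2 is further along than C3-O7. The two forming bonds have made 42% of their change in bond order on average at the transition state. Turning to the place of the saddle point on the path, the blind forecast that the transition state would be central holds: the transition state is central.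

You can also look at the motion across that saddle point, which has a single imaginary frequency of 603i cm-1. Of the stretching of the two forming bonds in the imaginary mode, C8-C2 makes up 76%. The path runs in one stage. Between the two molecules, partner A has given up 0.19 e of charge at the transition state, and partner B has taken up 0.19 e of charge at the transition state.

That leaves the cost you asked about. Unless something else is named, an energy here is a free energy (low modes after Grimme, 1 M) at ωB97X-D/def2-TZVP on geometries from B3LYP-D3(BJ)/def2-SVP in the gas phase and a barrier is counted from the separated molecules. Look first at the two distorted partners: the 28.0 kcal/mol of electronic energy to distort partner A, the 18.1 kcal/mol of electronic energy to distort partner B and the electronic interaction energy of -29.8 kcal/mol between them add up to the barrier of 16.3 kcal/mol in electronic energy above the separated molecules at B3LYP-D3(BJ)/def2-SVP in the gas phase. The electronic distortion energy of partner B at B3LYP-D3(BJ)/def2-SVP in the gas phase, 18.1 kcal/mol, is smaller than that of partner A, 28.0 kcal/mol. Over the step as a whole stands a reaction energy of -11.0 kcal/mol in free energy (low modes after Grimme, 1 M) between the separate, relaxed molecules of the two sides at ωB97X-D/def2-TZVP//B3LYP-D3(BJ)/def2-SVP in the gas phase. Reaching the transition state itself comes with a barrier that comes to 41.2 kcal/mol in free energy (low modes after Grimme, 1 M) above the separated molecules at ωB97X-D/def2-TZVP//B3LYP-D3(BJ)/def2-SVP in the gas phase. The blind forecast of 27.0 kcal/mol for the barrier in free energy (low modes after Grimme, 1 M) above the separated molecules at ωB97X-D/def2-TZVP//B3LYP-D3(BJ)/def2-SVP in the gas phase proved 14.2 kcal/mol too low.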